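I start where the forecaster started. The forecaster pictured a cyclic elimination on seeing `CSC(=S)OC(C)(C)C`. It reasoned that the thione sulfur would reach over to a hydrogen of a neighbouring methyl group. It expected the alkene and the thiol acid to leave in one pass.

Let me fix the atoms before I go on. The labelled reaction is `CS[C:6](=[S:4])[O:8][C:1](C)(C)[CH3:5]>>CS[C:6]([SH:4])=[O:8].C[C:1](C)=[CH2:5]`. S4 is the doubly bonded sulfur on C6. O8 links C6 to C1. C1 carries three methyl groups, and C5 is one of them. H5 sits on C5. I commit to the bookkeeping. H5-S4 forms. H5-C5 breaks. C1-O8 breaks. C5-C1 rises to a double bond. O8-C6 rises to a double bond. C6-S4 drops to a single bond. The products are `CS[C:6](=[O:8])[SH:4]` and `[CH2:5]=[C:1](C)C`. The reacting atoms are S4, C6, O8, C1, C5 and H5, a ring of six at the saddle point.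

Now the forecaster's road to its guesses. The forecaster argued that a tertiary carbon would let go of its oxygen readily. It expected the carbon-oxygen cleavage to run ahead of the hydrogen transfer. The forecaster judged sulfur a poor taker of hydrogen, so the transfer should lag. It reasoned that the methyl hydrogens were unactivated, and that this would keep the barrier from being very low. The forecaster thought a ring closing within one molecule would cost little entropy. From this it expected a barrier typical of thermal cyclic eliminations, somewhat lowered by the tertiary centre. For the geometry, the forecaster pictured the hydrogen between carbon and sulfur. It expected a stretched carbon-hydrogen bond and a still long sulfur-hydrogen contact. The forecaster reasoned that an advanced cleavage and a hydrogen transfer about midway would give a central transition state overall.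

That is the forecast. Now I go through the calculation item by item.

Geometry comes before anything else. I begin with the bond to sulfur. The optimised saddle point has H5-S4 at 1.87 Å at the transition state, against H5-S4 at 1.36 Å at the product end of the path. On that distance, the blind forecast of 1.70 Å for H5-S4 at the transition state was 0.17 Å too short.

Next the bond that gives up the hydrogen. It starts with H5-C5 at 1.10 Å at the reactant end of the path, and the saddle point shows H5-C5 at 1.22 Å at the transition state. The forecast of 1.32 Å for H5-C5 was 0.10 Å too long, which counts as a hit.

Then the bond to oxygen. I find C1-O8 at 1.48 Å at the reactant end of the path and then C1-O8 at 2.26 Å at the transition state. The ring itself has an angle H5-C5-C1-O8 of 4° at the transition state. The structure carries a single imaginary frequency of 266i cm-1.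

How far has each bond come? I need a convention here: bond orders are Wiberg bond orders in the IAO basis and charges are IAO charges, at B3LYP-D3(BJ)/def2-SVP. With that settled, C1-O8 has covered 78% of the way to its product bond order at the transition state. For the hydrogen's two bonds, H5-C5 has covered 35% of the way to its product bond order, and H5-S4 has covered 30% of the way to its product bond order. Over all of them, the three forming and breaking bonds have made 48% of their change in bond order on average. As to where the saddle point lies, the blind forecast that the transition state would be central holds: the transition state is central.

I check the sequence too. Along the path C1-O8 changes before H5-C5, and along the path H5-S4 lags behind C1-O8. Along the path H5-C5 and H5-S4 change together. Along the path the bonds change in one stage.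

A look at the oxygen's charge. The calculation puts a charge of -0.31 e on O8 at the reactant end of the path and a charge of -0.47 e on O8 at the transition state.

Energy is what remains. The convention once: energies are given in free energy (low modes after Grimme, 1 M) at ωB97X-D/def2-SVP//B3LYP-D3(BJ)/def2-SVP in the gas phase, unless something else is named, and a barrier is counted from the reactant at its lowest located minimum. The two sides of the reaction are separated by a reaction energy of 0.1 kcal/mol in free energy (low modes after Grimme, 1 M) between the separate, relaxed molecules of the two sides at ωB97X-D/def2-SVP//B3LYP-D3(BJ)/def2-SVP in the gas phase. Now the height of the saddle point. I arrive at a barrier in free energy (low modes after Grimme, 1 M) above the reactant at its lowest located minimum at ωB97X-D/def2-SVP//B3LYP-D3(BJ)/def2-SVP in the gas phase that comes to 30.7 kcal/mol. Against this number, the blind forecast of 30.0 kcal/mol for the barrier in free energy (low modes after Grimme, 1 M) above the reactant at its lowest located minimum at ωB97X-D/def2-SVP//B3LYP-D3(BJ)/def2-SVP in the gas phase was 0.7 kcal/mol too low, which counts as a hit. For steps of this kind the more reliable ωB97M-V/def2-TZVP puts the reaction energy about 4 kcal/mol lower than ωB97X-D/def2-SVP does, which would make it about -4 kcal/mol in free energy for this step. In free energy the step is therefore downhill, not uphill.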